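Read as drawn, `CC(=O)Oc1cccc([C:1]#[N+:6][S-:5])c1.Br[C:4]#[CH:9]>>CC(=O)Oc1cccc(-[c:1]2[n:6][s:5][c:4](Br)[cH:9]2)c1` places a substituted benzene ring on C1, a bromine atom on C4 and a hydrogen atom on C9. As drawn, from left to right, this step is a 1,3-dipolar cycloaddition of a nitrile sulfide to an alkyne. In the nitrile sulfide `CC(=O)Oc1cccc([C:1]#[N+:6][S-:5])c1`, C1 is triply bonded to N6, which bears a formal positive charge, and N6 is bonded in turn to S5, which bears a formal negative charge. The benzene ring attached to C1 carries an acetoxy group, an acetate ester bound through its oxygen, at the meta position relative to that attachment. The alkyne `[CH:9]#[C:4]Br`, bromoacetylene, joins C4 and C9 by a triple bond. The product `CC(=O)Oc1cccc(-[c:1]2[cH:9][c:4](Br)[s:5][n:6]2)c1` is one molecule built from both partners, an isothiazole: a five-membered ring in which sulfur and nitrogen are neighbours. Two bonds are new on this side: C1-C9 forms and S5-C4 forms. Read round the ring, the atoms run C1, N6, S5, C4, C9 and back to C1. Of the bonds drawn on the left, none is gone outright: C1-N6 and C9-C4, each triple on the left, are ring bonds on the right, and the formal charges at N6 and S5 are absent from the product as drawn. In this orientation, the bromine-bearing carbon is bonded to sulfur, and the hydrogen-bearing carbon is bonded to the carbon that holds the benzene ring. Electronic energies in the gas phase are used throughout; only the level of the energy changes: the geometries are those of B3LYP-D3(BJ)/def2-SVP; a reaction energy is the difference between the separate, relaxed molecules of the two sides. For this step the calculation gives a reaction energy of -85.1 kcal/mol at B3LYP-D3(BJ)/def2-SVP and of -90.4 kcal/mol at ωB97M-V/def2-TZVP: the reaction energy shifts by -5.3 kcal/mol. Among the 396 steps counted for this class, the shift has a median of -6.5 kcal/mol, eight of ten from -8.3 kcal/mol to -4.7 kcal/mol; this step is among those counted and lies inside that span. Given a further step of the class, the class's rule gives its reaction energy at ωB97M-V/def2-TZVP as the one at B3LYP-D3(BJ)/def2-SVP less 6.5 kcal/mol, with a margin of 1.8 kcal/mol, as far as that span reaches from the median; that margin is on the change of level alone. On this step: -85.1 kcal/mol less 6.5 kcal/mol gives -91.6 kcal/mol, where ωB97M-V/def2-TZVP gives -90.4 kcal/mol; the difference, 1.2 kcal/mol, is inside the margin.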